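Notes to self, starting from the drawing: `C[C:1](=O)[O:9]/[CH:5]=[N:4]/c1ccc(F)cc1>>C[C:1](=O)[N:4](c1ccc(F)cc1)[CH:5]=[O:9]`. On the left, C1 carries a methyl group and a carbonyl oxygen and is bonded to O9. O9 is also bonded to C5, which has one hydrogen and is drawn double to N4. N4 bears the aryl ring, with fluorine para to it. On the right, N4 carries C1, C5 and the ring, and C5 is drawn double to O9. So N4-C1 forms, O9-C1 breaks, C5-O9 rises to a double bond and C5-N4 drops to a single bond.

The step drawn here, read from left to right, is a Mumm rearrangement.

How hard should this be? The forecaster reasoned that the lone pair on N4 would be a moderate nucleophile, dulled a little by the fluorine on the ring. It argued that the attack on C1 would have to come in far from the ideal angle, with the carbonyl pyramidalizing and the bond to O9 stretching. The electrophilic acetyl carbonyl and the leaving oxygen settling into a carbonyl should take a little off that cost.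

The forecaster expected the product to lie below the reactant. It judged the weak oxygen-to-imine conjugation of the left side to be worth less than two amide-type interactions at one nitrogen plus a true carbon-oxygen double bond at C5. It thought the aryl group competing for the lone pair and a cost at the trisubstituted nitrogen would eat into that gain.

Now the calculation. Barriers are counted from the reactant at its lowest located minimum; unless something else is named they are given in electronic energy, in the gas phase, at ωB97M-V/def2-TZVP//B3LYP-D3(BJ)/def2-SVP. The calculation gives a barrier of 25.0 kcal/mol in electronic energy above the reactant at its lowest located minimum at ωB97M-V/def2-TZVP//B3LYP-D3(BJ)/def2-SVP in the gas phase. The blind forecast of 30.0 kcal/mol for the barrier in electronic energy above the reactant at its lowest located minimum at ωB97M-V/def2-TZVP//B3LYP-D3(BJ)/def2-SVP in the gas phase was 5.0 kcal/mol too high.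

The reactant end of the path is a starting point of its own. From there comes a barrier of 20.4 kcal/mol in electronic energy above the minimum at the reactant end of the path at ωB97M-V/def2-TZVP//B3LYP-D3(BJ)/def2-SVP in the gas phase.

Next, the level of theory, with the geometries left alone. Keeping the structures of the saddle point and of the minima on both sides as B3LYP-D3(BJ)/def2-SVP gave them, the barrier in electronic energy above the reactant at its lowest located minimum in the gas phase is 22.6 kcal/mol at B3LYP-D3(BJ)/def2-SVP, 22.2 kcal/mol at B3LYP-D3(BJ)/def2-TZVP, 28.1 kcal/mol at M06-2X/6-31G(d), 25.2 kcal/mol at ωB97X-D/def2-SVP and 25.0 kcal/mol at ωB97M-V/def2-TZVP. Now the shifts, one at a time. With the functional kept, going from B3LYP-D3(BJ)/def2-SVP to B3LYP-D3(BJ)/def2-TZVP//B3LYP-D3(BJ)/def2-SVP, in electronic energy in the gas phase, moves the barrier, counted from the reactant at its lowest located minimum, by 0.4 kcal/mol, which counts as about the same. With the basis set kept, going from B3LYP-D3(BJ)/def2-SVP to ωB97X-D/def2-SVP//B3LYP-D3(BJ)/def2-SVP, in electronic energy in the gas phase, raises the barrier, counted from the reactant at its lowest located minimum, by 2.6 kcal/mol. With both changed, going from B3LYP-D3(BJ)/def2-SVP to M06-2X/6-31G(d)//B3LYP-D3(BJ)/def2-SVP, in electronic energy in the gas phase, raises the barrier, counted from the reactant at its lowest located minimum, by 5.5 kcal/mol.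

Last, where the step leads. The path ends with a -15.2 kcal/mol reaction energy in electronic energy between the minima at the two ends of the path at ωB97M-V/def2-TZVP//B3LYP-D3(BJ)/def2-SVP in the gas phase. The geometry's own level has a -16.4 kcal/mol reaction energy in electronic energy between the minima at the two ends of the path at B3LYP-D3(BJ)/def2-SVP in the gas phase. The separated molecules give a -12.1 kcal/mol reaction energy in electronic energy between the separate, relaxed molecules of the two sides at ωB97M-V/def2-TZVP//B3LYP-D3(BJ)/def2-SVP in the gas phase. The blind forecast of -12.0 kcal/mol for the reaction energy in electronic energy between the separate, relaxed molecules of the two sides at ωB97M-V/def2-TZVP//B3LYP-D3(BJ)/def2-SVP in the gas phase was 0.1 kcal/mol too high, which counts as a hit.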